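`C/[N:6]=[N+:4](\C)[N-:5]c1cc(F)cc(F)c1.Br[C:1]#[CH:3]>>C[N:6]1[N:4](C)[N:5](c2cc(F)cc(F)c2)[C:1](Br)=[CH:3]1`

`C/[N:6]=[N+:4](\C)[N-:5]C(=O)C(F)(F)F.Br[C:1]#[CH:3]>>C[N:6]1[N:4](C)[N:5](C(=O)C(F)(F)F)[C:1](Br)=[CH:3]1`

Taken from left to right as drawn, the one reaction is a 1,3-dipolar cycloaddition of an azimine to an alkyne and so is the other.

Same in both the 3,5-difluorophenyl member and the trifluoroacetyl member: bromoethyne on the left, with bromine on C1, hydrogen on C3 and a triple bond between them, and the three-nitrogen chain of the azimine, N6, N4, N5. N6 and N4 each carry a methyl group and are joined by a double bond; N4 bears the formal positive charge, N5 the formal negative one. The left-hand side is two separate molecules. The right-hand side is one molecule, with a ring of five atoms running N6, N4, N5, C1, C3 and no formal charges. Two bonds form: N6-C3 and N5-C1. No bond breaks. N6-N4 drops to a single bond, and C3-C1 drops to a double bond. The changed group is the one on N5. In the 3,5-difluorophenyl member it is a difluorinated benzene ring, joined through a ring carbon. In the trifluoroacetyl member it is a carbonyl group carrying a trifluoromethyl group, joined through the carbonyl carbon. On the left the group sits directly on N5, the negative end of the chain and one of the two atoms of the azimine that take a new bond. On the right it sits on N5 as well, now a ring atom bonded to N4 and C1.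

Which member has the lower, that is the more negative, reaction energy is said only for differences above 1.0 kcal/mol; only the level changes; the reaction energies stay electronic and in the gas phase; the structures of reactants and products were optimised once, at B3LYP-D3(BJ)/def2-SVP, and both levels use them; either member's reaction energy is a difference between the separate, relaxed molecules of the two sides: right-hand side less left-hand side.

At B3LYP-D3(BJ)/def2-SVP the 3,5-difluorophenyl member shows a reaction energy of -59.0 kcal/mol, the trifluoroacetyl member one of -65.5 kcal/mol; the two differ by 6.5 kcal/mol, with the trifluoroacetyl member the lower.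

At ωB97M-V/def2-TZVP, -60.2 kcal/mol is computed as the reaction energy of the 3,5-difluorophenyl member, -62.8 kcal/mol as that of the trifluoroacetyl member: a difference of 2.6 kcal/mol, and the trifluoroacetyl member lies lower.

The difference, the trifluoroacetyl member's reaction energy less the 3,5-difluorophenyl member's, is what a formal exchange would cost or give: the trifluoroacetyl member's reaction forwards together with the 3,5-difluorophenyl member's backwards.

The shifts from B3LYP-D3(BJ)/def2-SVP to ωB97M-V/def2-TZVP are -1.2 kcal/mol (the 3,5-difluorophenyl member) and +2.7 kcal/mol (the trifluoroacetyl member); that takes the difference from -6.5 kcal/mol to -2.6 kcal/mol: a change of 3.9 kcal/mol.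

For 570 pairs from 377 reactions of the class, a pair's difference changes by a median of 1.1 kcal/mol, against 1.6 kcal/mol for a reaction energy alone, both as sizes; in eight pairs out of ten the change is 2.0 kcal/mol or less; of 447 pairs with a lower member at B3LYP-D3(BJ)/def2-SVP, that member is still the lower at ωB97M-V/def2-TZVP in 417, the other one in 1, and the call is too close in 29; this pair was itself counted.

For a pair of the class that was not counted, take the difference at ωB97M-V/def2-TZVP to be its value at B3LYP-D3(BJ)/def2-SVP: within 2.0 kcal/mol of that value eight times out of ten; in 417 of the 447 ranked pairs the lower member stays the same; for a single reaction energy the median shift is 1.6 kcal/mol, above the difference's 1.1 kcal/mol yet under two times that; agreement between the two settings is counted; the accuracy of either level is a separate matter.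

Carried over unchanged, this pair's difference would be off by 3.9 kcal/mol, outside the 2.0 kcal/mol allowed; the ranking is the same both times: the trifluoroacetyl member lies lower at B3LYP-D3(BJ)/def2-SVP and at ωB97M-V/def2-TZVP.

How often such an estimate holds was counted on some computed cases of the class; for further cases it may hold less often.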